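What has to happen to the bonds in `COc1cccc(-[c:8]2[n:1][n:6](C3CC3)[c:9](=O)[o:4]2)c1>>COc1cccc([C:8]#[N+:1][N-:6]C2CC2)c1.O=[C:9]=[O:4]`, and how large is the barrier for it?

Begin with the bonds to be made and broken: C8-O4 and N6-C9 break, and every pair of atoms bonded in the products is already bonded in the reactant. As drawn, from left to right, this step is a loss of carbon dioxide from a 1,3,4-oxadiazol-2(3H)-one to a nitrile imine. Now look at the reactant, `COc1cccc(-[c:8]2[n:1][n:6](C3CC3)[c:9](=O)[o:4]2)c1`, as drawn. Its five-membered ring runs C8, N1, N6, C9, O4 and back to C8. C8 is the ring carbon bonded to N1 and O4, and it carries a phenyl ring with a methoxy group meta to the point of attachment. N1 stands between C8 and N6 and bears no substituent. N6 carries a cyclopropyl ring. C9, lying between N6 and O4, is the carbonyl carbon of the ring, with an exocyclic oxygen doubly bonded to it. O4 is the ring oxygen, and it links C9 to C8. Cutting C8-O4 and N6-C9 opens the ring at two places and divides its atoms into two fragments: C8, N1 and N6 in one, C9 and O4 in the other. The fragment with C9 leaves as carbon dioxide, `O=[C:9]=[O:4]`: C9-O4 rises to a double bond, and C9 bears two doubly bonded oxygens. The other fragment is the open chain `COc1cccc([C:8]#[N+:1][N-:6]C2CC2)c1`. What is new in it is the C8-N1 triple bond, with a formal positive charge on N1 and a formal negative charge on N6, which now bears N1 and the cyclopropyl ring.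

The class here is one where one molecule passes through the saddle point; the barriers stand above the reactant at its lowest located minimum, and B3LYP-D3(BJ)/def2-SVP supplied energies, geometries and harmonic frequencies, for an ideal gas at 298.15 K and 1 atm. Three terms lead from the electronic barrier to the free energy of activation: zero-point energy, thermal enthalpy, and minus the temperature times the entropy, each as a change. -4.8 kcal/mol: that is the correction of this step, whose barrier is 53.9 kcal/mol in electronic energy and 49.1 kcal/mol in free energy. The class is counted over 111 steps: their median correction is -4.8 kcal/mol, and four in five of them fall between -5.7 kcal/mol and -4.2 kcal/mol; the step told here lies inside that range. Expect a further step's barrier in free energy to be its electronic barrier less 4.8 kcal/mol, with a margin of 0.9 kcal/mol, as in at least four of five counted steps of the class. For this step the median correction gives 49.1 kcal/mol, the computed barrier 49.1 kcal/mol: a gap of 0.0 kcal/mol, inside the margin.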